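What share of its bond change has this step made by the time it reaches the saddle point, and where does that place it among the steps of its class?

Begin at the reactant end of the path, before any bond has started to change. The molecule there is `CC(=O)[C@@]1(C)C=CC(C=O)=C1`, and the whole step, with labels on the reacting atoms, is drawn as `C[C:6](=O)[C@@:8]1(C)[CH:5]=[CH:9][C:4](C=O)=[CH:1]1>>C[C:6](=O)[C@H:1]1[C:8](C)=[CH:5][CH:9]=[C:4]1C=O`. As drawn, from left to right, this step is a [1,5]-sigmatropic shift of an acyl group around a cyclopentadiene ring.

Walk round the reactant's ring and it has five carbons: C8, C5, C9, C4 and C1, with C1 joined back to C8. C8 is the one saturated ring atom. It has four carbon neighbours: C5 and C1 in the ring, a methyl group, and the acetyl group, whose carbonyl carbon is C6. The other four ring atoms are held in two double bonds, one between C5 and C9 and one between C4 and C1. C4 bears a formyl group, while C1, C5 and C9 each bear one hydrogen.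

Now look at what has to happen. The acetyl group leaves C8 for the neighbouring ring atom C1: C6-C1 forms and C6-C8 breaks. C6 keeps its methyl group and its oxygen throughout. So the atom that the acetyl group leaves bears a methyl group, and the atom that receives it bears a hydrogen and is bonded to the formyl-bearing C4.

The ring's double bonds move as well. C8-C5 rises to a double bond, and C4-C9 rises to a double bond. C1-C4 drops to a single bond, and C9-C5 drops to a single bond.

The product, `C[C:6](=O)[C@H:1]1[C:8](C)=[CH:5][CH:9]=[C:4]1C=O`, has the same five ring carbons, but now C1 is the saturated ring atom, bearing its hydrogen and the acetyl group. Its ring neighbours are C8, which still bears the methyl group, and C4, which still bears the formyl group. The reactant is drawn with a defined configuration at C8, and the product with one at C1.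

Energies are electronic, at B3LYP-D3(BJ)/def2-SVP in the gas phase, counted from the minimum at the reactant end of the path; how far a bond has come means the share made of its change in Wiberg bond order between the path's two ends. 15.1 kcal/mol is the barrier, -9.7 kcal/mol the reaction energy. At the saddle point C6-C1 measures 1.98 Å (bond order 0.36) and C6-C8 measures 1.94 Å (bond order 0.42). 46%: so far, on the mean, the two forming and breaking bonds have come at the saddle point; over 97 steps of the class, computed alike, the median is 50%, and the middle eight tenths run from 48% to 52%: this step lies under the lower end of that span. Halved at the median of their reaction energies, -1.7 kcal/mol, these steps show a median of 49% at the saddle points of the half with the lower reaction energies and of 50% in the other half: within a point of each other: in this class the two halves do not part; this step is of the half with the lower reaction energies. Three classes, computed alike and ordered by their median reaction energies, each with that median and, behind it, the median of how far the bonds have come at its saddle points: 85 steps of the kind a hydride shift from boron to carbon in the Lewis adduct of a borane and a carbonyl compound: -37.5 kcal/mol, 10%; 90 steps of the kind a [3,3]-sigmatropic rearrangement of an allylic imidate to an amide (the Overman type): -19.1 kcal/mol, 45%; this step's own class, 97 steps: -1.7 kcal/mol, 50%. Within 2 points of the median of this step's class: there lie eight of ten or more of its steps, and so much a next step of the class has to allow for.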